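`N[C:4](N)=[N:6]O.C=[CH:5]C`

What must happen to C5-C4, H5-N6, C5-H5 and C4-N6 in `N[C:4](N)=[N:6]O.C=[CH:5]C>>C=[C:5](C)[C:4](N)(N)[NH:6]O`? This step is classed by the bonds that change in it: a carbon-carbon bond forms, a hydrogen-nitrogen bond forms, a carbon-hydrogen bond breaks and a carbon-nitrogen double bond becomes a single bond; the other members are steps that start from two molecules, taken from a public data set and computed anew, that share this pattern. For the class it counts which bonds change and which of them share an atom, nothing else in the molecules; no member has more than 10 non-hydrogen atoms.

Which molecules bring these atoms? One partner is hydroxyguanidine, `N[C:4](N)=[N:6]O`. Its central carbon, C4, bears two amino groups and is joined by a double bond to N6, and N6 bears a hydroxyl group. The other partner is propene, `C=[CH:5]C`. Its middle carbon, C5, bears a methyl group, the hydrogen H5 and a methylene end joined to it by a double bond.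

Which atom finds which partner? The two atoms of C5-H5 meet the two atoms of the carbon-nitrogen double bond: C5 is paired with C4, and H5 with N6. C5-H5 breaks, C5-C4 forms, H5-N6 forms, and C4-N6 drops to a single bond.

What shape do the reacting atoms take? At the saddle point C4, N6, H5 and C5 form a ring of four atoms.

What is new in the product, `C=[C:5](C)[C:4](N)(N)[NH:6]O`? The two partners are now one molecule. C4 bears four single bonds, to the two amino groups, to N6 and to C5. N6 bears the former H5 beside its hydroxyl group and C4, and C5 bears C4 where H5 stood.

In this class two molecules meet at the saddle point; its barriers here are measured from the separated molecules, at B3LYP-D3(BJ)/def2-SVP, on that level's own geometries and harmonic frequencies, each gas ideal at 1 atm, 298.15 K. Three terms lead from the electronic barrier to the free energy of activation: zero-point energy, thermal enthalpy, and minus the temperature times the entropy, each as a change. This step's barrier: 67.1 kcal/mol in electronic energy, 76.3 kcal/mol in free energy; the correction is +9.2 kcal/mol. At the saddle point the two partners travel and tumble as one body; the free motion that is lost shows in the entropy term, +10.7 kcal/mol by itself. The class is counted over 75 steps: their median correction is +9.0 kcal/mol, and four in five of them fall between +7.4 kcal/mol and +11.2 kcal/mol; the step told here lies inside that range. An estimate for a further step of the class: its electronic barrier and 9.0 kcal/mol on top, give or take 2.2 kcal/mol; at least four counted steps in five bear that out. Here: 67.1 kcal/mol plus 9.0 kcal/mol makes 76.1 kcal/mol, against 76.3 kcal/mol computed: 0.2 kcal/mol apart, inside the margin.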